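Groups, straight off the drawing of `C[C@H:6]1[CH:8]=[C:9](c2cccc(Cl)c2)[CH2:1][N:2]=[N:4]1>>C/[CH:6]=[CH:8]\[C:9](c1cccc(Cl)c1)=[CH2:1].[N:2]#[N:4]`: C6 bears a methyl group and one hydrogen and is a drawn stereocentre, C1 is a methylene with two hydrogens, and the meta-chlorophenyl group sits on C9, the carbon bonded to C1. The step drawn here, read from left to right, is a retro-Diels-Alder loss of dinitrogen from a 3,6-dihydropyridazine to a diene. The left side is one molecule, a six-membered ring with two neighbouring nitrogens joined by a double bond. In that ring, N4 is bonded to C6 and N2 to C1, while C8, carrying one hydrogen, links C6 to C9 and shares a double bond with C9. The right side is two molecules. One is dinitrogen, made of N2 and N4. The other is an open-chain diene whose carbon chain reads methyl, C6, C8, C9, C1. C6-N4 and C1-N2 break, leaving each nitrogen with the other nitrogen as its one partner. C6-C8 rises to a double bond, C9-C1 rises to a double bond, and C8-C9 drops to a single bond. N2-N4, double in the ring, is drawn triple in dinitrogen. The C6-C8 double bond is drawn cis, with the methyl group and C9 on the same side, and the stereocentre at C6 is gone. Only the level of the energy changes: the geometries are those of B3LYP-D3(BJ)/def2-SVP; the energies are electronic, in the gas phase; a reaction energy is the difference between the separate, relaxed molecules of the two sides. This step's reaction energy is -28.5 kcal/mol at B3LYP-D3(BJ)/def2-SVP and -33.3 kcal/mol at ωB97M-V/def2-TZVP; that is a shift of -4.8 kcal/mol. Over 345 counted steps of this class, the median shift is -5.0 kcal/mol, with eight of ten between -6.5 kcal/mol and -3.4 kcal/mol; this step is among those counted and lies inside that span. For a further step of this class, the reaction energy at ωB97M-V/def2-TZVP is estimated as the one at B3LYP-D3(BJ)/def2-SVP less 5.0 kcal/mol, allowing 1.6 kcal/mol (how far the span above reaches from its median); the margin is on the shift between the two levels alone, not on how accurate either level is. On this step: -28.5 kcal/mol less 5.0 kcal/mol gives -33.5 kcal/mol, against -33.3 kcal/mol at ωB97M-V/def2-TZVP, a gap of 0.2 kcal/mol, inside the margin.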